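`C=C/[CH:8]=[N+:9](/C)[CH2-:3].Br[C:6]#[CH:7]`

A vinyl group sits on C8 of `C=C/[CH:8]=[N+:9](/C)[CH2-:3]`, next to N9, which bears a methyl group and the formal positive charge; C3, the other end of this unit, is a methylene end with the formal negative charge. In `Br[C:6]#[CH:7]` bromine sits on C6 and hydrogen on C7. The product side is `C=C[C@@H:8]1[N:9](C)[CH2:3][CH:7]=[C:6]1Br`. The step drawn here, read from left to right, is a 1,3-dipolar cycloaddition of an azomethine ylide to an alkyne. The product is a neutral ring of five atoms, one of them nitrogen. Two bonds are new there. C8-C6 joins the carbon bearing the vinyl group to the carbon bearing bromine, and C3-C7 joins the methylene end to the carbon bearing hydrogen. C8-N9 drops to a single bond, and C6-C7, a triple bond in the alkyne, is a double bond in the ring. No atom leaves its partner. C8 is a stereocentre as drawn, with the vinyl group, a hydrogen, N9 and C6 around it. By reaction energy is meant the difference between the separate, relaxed molecules of the two sides; the energies are electronic, in the gas phase; one set of geometries, optimised at B3LYP-D3(BJ)/def2-SVP, serves both levels. For this step the calculation gives a reaction energy of -83.1 kcal/mol at M06-2X/def2-TZVP and of -89.5 kcal/mol at ωB97M-V/def2-TZVP; the shift is -6.4 kcal/mol. Within the class, over 482 counted steps, the median shift is -5.5 kcal/mol, with eight of ten between -6.7 kcal/mol and -4.3 kcal/mol; this step, one of those counted, lies inside that span. For a further step in this class, take 5.5 kcal/mol off its reaction energy at M06-2X/def2-TZVP to estimate the one at ωB97M-V/def2-TZVP, give or take 1.2 kcal/mol, that span's farthest reach from its median; the margin is on the shift between the two levels alone, not on how accurate either level is. On this step: -83.1 kcal/mol less 5.5 kcal/mol gives -88.6 kcal/mol; the value computed at ωB97M-V/def2-TZVP is -89.5 kcal/mol, a gap of 0.9 kcal/mol, inside the margin.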